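I start with what the drawing gives me. The step is `C[N:8]([C:4](C(F)F)=[O:9])[SiH:5](C)C>>C/[N:8]=[C:4](\C(F)F)[O:9][SiH:5](C)C`. N8 carries three groups: a methyl group, the dimethylsilyl group through Si5, and the carbonyl carbon C4. C4 carries O9 and a difluoromethyl group. Si5 carries one hydrogen and two methyl groups. On the right of the arrow, Si5 is bonded to O9, and N8 holds only its methyl group and C4. So Si5-O9 forms and Si5-N8 breaks. N8-C4 rises to a double bond. C4-O9 drops to a single bond. As drawn, from left to right, this step is a 1,3-shift of a silyl group from nitrogen to oxygen.

Now I need a number for this step, and one saddle point offers several. How high is it above the reactant? What happens to that height when I change the kind of energy? What happens when I keep the geometries and change the level?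

I fix my reference now. Energies are given in electronic energy at ωB97M-V/def2-TZVP//B3LYP-D3(BJ)/def2-SVP in the gas phase, unless something else is named, and a barrier is counted from the reactant at its lowest located minimum. On that footing the calculation gives a barrier of 16.4 kcal/mol in electronic energy above the reactant at its lowest located minimum at ωB97M-V/def2-TZVP//B3LYP-D3(BJ)/def2-SVP in the gas phase. This is my starting number.

I walk through the kinds of energy one at a time. Zero-point energy is next, with a barrier of 15.7 kcal/mol in electronic energy with zero-point energy above the reactant at its lowest located minimum at ωB97M-V/def2-TZVP//B3LYP-D3(BJ)/def2-SVP in the gas phase. Enthalpy comes after that, with a barrier of 15.5 kcal/mol in enthalpy above the reactant at its lowest located minimum at ωB97M-V/def2-TZVP//B3LYP-D3(BJ)/def2-SVP in the gas phase. Then I reach free energy, where the computed value is a barrier of 15.2 kcal/mol in free energy (harmonic, 1 atm) above the reactant at its lowest located minimum at ωB97M-V/def2-TZVP//B3LYP-D3(BJ)/def2-SVP in the gas phase. I check the same move on the geometry's own level. Going from electronic energy to free energy (harmonic, 1 atm) at B3LYP-D3(BJ)/def2-SVP in the gas phase lowers the barrier, counted from the reactant at its lowest located minimum, by 1.2 kcal/mol.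

The low modes come next. The treatment after Grimme places the entropy of each vibration between that of a harmonic oscillator and that of a free rotor, closer to the rotor the softer the vibration, and it leaves zero-point energy and enthalpy harmonic. With that treatment I have a barrier of 15.7 kcal/mol in free energy (low modes after Grimme, 1 atm) above the reactant at its lowest located minimum at ωB97M-V/def2-TZVP//B3LYP-D3(BJ)/def2-SVP in the gas phase.

The standard state is the last change of this kind. The harmonic treatment now gives me a barrier of 15.2 kcal/mol in free energy (harmonic, 1 M) above the reactant at its lowest located minimum at ωB97M-V/def2-TZVP//B3LYP-D3(BJ)/def2-SVP in the gas phase. The treatment after Grimme gives me a barrier of 15.7 kcal/mol in free energy (low modes after Grimme, 1 M) above the reactant at its lowest located minimum at ωB97M-V/def2-TZVP//B3LYP-D3(BJ)/def2-SVP in the gas phase.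

Now I hold the geometries fixed and change the level. On the geometries optimised at B3LYP-D3(BJ)/def2-SVP, the saddle point's and those of the minima on both sides, the barrier in electronic energy above the reactant at its lowest located minimum in the gas phase comes to 18.4 kcal/mol at B3LYP-D3(BJ)/def2-SVP, 20.7 kcal/mol at M06-2X/6-311+G(d,p), 17.6 kcal/mol at ωB97X-D/def2-TZVP and 16.4 kcal/mol at ωB97M-V/def2-TZVP. I set each of these against the geometry's own level. In electronic energy in the gas phase, the change from B3LYP-D3(BJ)/def2-SVP to M06-2X/6-311+G(d,p)//B3LYP-D3(BJ)/def2-SVP raises the barrier, counted from the reactant at its lowest located minimum, by 2.3 kcal/mol. I make the next comparison. In electronic energy in the gas phase, the change from B3LYP-D3(BJ)/def2-SVP to ωB97X-D/def2-TZVP//B3LYP-D3(BJ)/def2-SVP moves the barrier, counted from the reactant at its lowest located minimum, by 0.8 kcal/mol, which counts as about the same.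

Where does the step lead? It leads to `C/N=C(/O[SiH](C)C)C(F)F`. The step shows a 4.4 kcal/mol reaction energy in electronic energy between the minima at the two ends of the path at B3LYP-D3(BJ)/def2-SVP in the gas phase. It also shows a 2.8 kcal/mol reaction energy in electronic energy between the minima at the two ends of the path at ωB97M-V/def2-TZVP//B3LYP-D3(BJ)/def2-SVP in the gas phase.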